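What happens to the bonds of this beta-lactam when it comes apart, and how high is the barrier?

Begin with the groups on the four-membered ring of the reactant, `C[N:8]1[CH2:3][C@:6](C)(c2cccc(C(F)(F)F)c2)[C:2]1=O`. N8 carries a methyl group. C3 is a methylene carbon. C6 is a quaternary stereocentre, and it bears a methyl group and a phenyl ring with a trifluoromethyl group at its meta position. C2 is the lactam carbonyl carbon. The reaction as drawn is `C[N:8]1[CH2:3][C@:6](C)(c2cccc(C(F)(F)F)c2)[C:2]1=O>>C[N:8]=[C:2]=O.C[C:6](c1cccc(C(F)(F)F)c1)=[CH2:3]`.

The step drawn here, read from left to right, is a [2+2] cycloreversion of a beta-lactam to an alkene and an isocyanate.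

Two bonds break, and they lie opposite each other in the ring. C6-C2 breaks, which parts the quaternary carbon from the carbonyl carbon. C3-N8 breaks, which parts the methylene carbon from the nitrogen. The ring is gone, and two molecules stand in its place. One is the isocyanate `C[N:8]=[C:2]=O`, in which N8-C2 rises to a double bond: N8 now bears the methyl group and this double bond, and C2 stands between N8 and its oxygen. The other is the alkene `C[C:6](c1cccc(C(F)(F)F)c1)=[CH2:3]`, in which C6-C3 rises to a double bond: C3 is now a methylene end, and C6 bears the methyl group, the substituted phenyl ring and this double bond, and is a stereocentre no longer.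

Electronic energies in the gas phase, barriers from the reactant at its lowest located minimum; both levels on geometries from B3LYP-D3(BJ)/def2-SVP. Between B3LYP-D3(BJ)/def2-SVP and ωB97M-V/def2-TZVP this step's barrier moves by +2.6 kcal/mol: from 57.0 kcal/mol to 59.6 kcal/mol. In its class the 46 steps computed alike have a median move of +2.3 kcal/mol; eight of ten of those steps lie between +1.4 kcal/mol and +4.7 kcal/mol: this step lies inside that span. The steps scatter around the class's median move, +2.3 kcal/mol, by more than its size, so mind the allowance first; for a next step of this class computed alike, add the class's median to its barrier at B3LYP-D3(BJ)/def2-SVP and allow 2.4 kcal/mol either way for the barrier at ωB97M-V/def2-TZVP: no fewer than eight of ten counted steps lay within the allowance. With no median added, this step's two barriers, 57.0 kcal/mol and 59.6 kcal/mol, are 2.6 kcal/mol apart; the sum with the median is 59.3 kcal/mol, 0.3 kcal/mol the distance left: within the allowance. The 46 steps counted do not include this step.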